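A: The groups beside the ring come first, in this drawing: `C[C:4](C)(NS(=O)(=O)C(F)(F)F)[CH:6]1[CH2:1][CH2:7][N:3](S(=O)(=O)c2cc3ccccc3n2S(=O)(=O)c2ccccc2F)[CH2:2][CH2:5]1`

B: On N3 sits a sulfonyl group, and its sulfur leads to an indole, bonded there through the carbon next to the indole nitrogen. That indole nitrogen carries a second sulfonyl group, which ends in a fluorophenyl ring.

A: On C6 sits C4, a carbon bearing methyl groups and a nitrogen, and that nitrogen holds a hydrogen and a trifluoromethylsulfonyl group. C4 on C6 is equatorial in the starting chair.

B: No bond forms or breaks: this is a piperidine ring moving out of its chair. The ring runs C1-C7-N3-C2-C5-C6, with N3 across from C6, and C6 closes back onto C1.

A: The origin of coordinates and energies is the neural network potential OrbMol v2. A forecast was written beforehand, from the drawing and the motion alone.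

B: The forecaster started from the parent cyclohexane, taking its barrier and its twist-boat energy as the anchor. It reasoned that the sulfonyl group left N3 rather flat, with softer torsions around it than a carbon-carbon bond has, which trimmed the cost of eclipsing on the way to the transition state. Against that it weighed the quaternary centre C4, whose gauche contacts with the hydrogens on C1 and C5 worsened as the ring twisted, adding strain above all at the barrier. It also saw that the twist-boat brought C6 and N3 into an across-ring relationship, where the amide hydrogen might reach a sulfonyl oxygen or the arene groups might gain some attractive contact, though it doubted a full bridge. It concluded that these effects almost cancelled, leaving the barrier by the parent value and the twist-boat a little under the parent's energy.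

A: Now the calculation. The two minima are a chair and a twist-boat. In the chair the ring's puckering amplitude is 0.53 Å, at the saddle point 0.57 Å, in the twist-boat 0.76 Å. The total of the bond angles around N3 moves from about 355° through 357° at the transition state to about 350°.

B: The scale is gas-phase electronic energy, from the starting minimum. The path makes a climb of 9.6 kcal/mol to the saddle point. The path started from a single starting conformer. The guess of 9.8 kcal/mol for the barrier ended up 0.2 kcal/mol too high.

A: The second minimum sits 5.6 kcal/mol above the first. The guess for the end minus the start, 4.8 kcal/mol, came out 0.8 kcal/mol too low. The profile also carries a return barrier of 4.0 kcal/mol.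

B: The potential imitates ωB97M-V in def2-TZVPD. The indole and the fluorophenyl ring ride along on N3 for the whole path.

A: The step stops short of the inverted chair, which was not computed.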